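In `C[CH2:4][OH:7].Fc1ccccc1[N:6]=[CH2:1]>>C[CH:4]=[O:7].Fc1ccccc1[NH:6][CH3:1]`, C4 bears a methyl group, O7 and H4, with H7 on O7. N6 bears an aryl ring with a fluorine ortho to the nitrogen, and C1 is a methylene end double-bonded to N6.

What must change in the bonds? H4-C1 and H7-N6 form, while H4-C4 and O7-H7 break. C4-O7 rises to a double bond, and C1-N6 drops to a single bond.

As drawn, from left to right, this step is an uncatalysed transfer of two hydrogens from an alcohol to an imine.

How high should the climb be? The forecaster reasoned that the carbon-hydrogen bond would have to stretch considerably before the new one formed. It thought that the two transfers would have to be synchronised. The forecaster thought the polarised imine would help, with N6 taking the proton and C1 the hydride. The forecaster judged that the ortho fluorine would make N6 less basic and C1 more electrophilic, with a roughly neutral net effect on the barrier.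

Should the step release energy? The forecaster reasoned that the carbonyl double bond would gain more over the imine double bond than the oxygen-hydrogen bond would lose to the nitrogen-hydrogen bond. It expected the aniline nitrogen to gain conjugation with the aryl ring as well.

Which number belongs to the barrier? Here the level is ωB97M-V/def2-TZVP//B3LYP-D3(BJ)/def2-SVP in the gas phase, energies are told in electronic energy and a barrier is measured from the separated molecules, save where something else is named. The climb to the saddle point comes out as a barrier of 26.5 kcal/mol at ωB97M-V/def2-TZVP//B3LYP-D3(BJ)/def2-SVP in the gas phase, in electronic energy, above the separated molecules. The blind forecast of 35.0 kcal/mol for the barrier in electronic energy above the separated molecules at ωB97M-V/def2-TZVP//B3LYP-D3(BJ)/def2-SVP in the gas phase was 8.5 kcal/mol too high.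

What does the same saddle point show in the other kinds of energy? With zero-point energy, the calculation has a barrier of 24.4 kcal/mol at ωB97M-V/def2-TZVP//B3LYP-D3(BJ)/def2-SVP in the gas phase, in electronic energy with zero-point energy, above the separated molecules. Enthalpy gives a barrier of 23.5 kcal/mol at ωB97M-V/def2-TZVP//B3LYP-D3(BJ)/def2-SVP in the gas phase, in enthalpy, above the separated molecules. The harmonic free energy comes to a barrier of 36.7 kcal/mol at ωB97M-V/def2-TZVP//B3LYP-D3(BJ)/def2-SVP in the gas phase, in free energy (harmonic, 1 atm), above the separated molecules. Low modes treated after Grimme give a barrier of 37.3 kcal/mol at ωB97M-V/def2-TZVP//B3LYP-D3(BJ)/def2-SVP in the gas phase, in free energy (low modes after Grimme, 1 atm), above the separated molecules.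

One choice remains. A standard state fixes the concentration at which each dissolved species is counted, and a free energy depends on that choice. The molar harmonic free energy stands at a barrier of 34.8 kcal/mol at ωB97M-V/def2-TZVP//B3LYP-D3(BJ)/def2-SVP in the gas phase, in free energy (harmonic, 1 M), above the separated molecules. Its counterpart with the Grimme low modes stands at a barrier of 35.4 kcal/mol at ωB97M-V/def2-TZVP//B3LYP-D3(BJ)/def2-SVP in the gas phase, in free energy (low modes after Grimme, 1 M), above the separated molecules.

Where does the step lead? The path has a -10.2 kcal/mol reaction energy at B3LYP-D3(BJ)/def2-SVP in the gas phase, in electronic energy, between the minima at the two ends of the path. It also has a -10.5 kcal/mol reaction energy at ωB97M-V/def2-TZVP//B3LYP-D3(BJ)/def2-SVP in the gas phase, in electronic energy, between the minima at the two ends of the path. The step has a -14.3 kcal/mol reaction energy at ωB97M-V/def2-TZVP//B3LYP-D3(BJ)/def2-SVP in the gas phase, in electronic energy, between the separate, relaxed molecules of the two sides. The blind forecast of -8.0 kcal/mol for the reaction energy in electronic energy between the separate, relaxed molecules of the two sides at ωB97M-V/def2-TZVP//B3LYP-D3(BJ)/def2-SVP in the gas phase was 6.3 kcal/mol too high.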